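`FC(F)(F)[C:9]#[N+:8][O-:4].C1C[C:1](=[O:2])C1`

The group on C9 is the one position that varies in this series, and five groups are tried there: trifluoromethyl, hydrogen, methyl, bromo and chloro. Each group stands on the terminal carbon of a nitrile oxide, and every nitrile oxide meets the same ketone, cyclobutanone, `O=C1CCC1`. The five nitrile oxides, in the order of the groups just named, are `[O-][N+]#CC(F)(F)F`, `C#[N+][O-]`, `CC#[N+][O-]`, `[O-][N+]#CBr` and `[O-][N+]#CCl`. For the trifluoromethyl member the reaction as drawn is `FC(F)(F)[C:9]#[N+:8][O-:4].C1C[C:1](=[O:2])C1>>FC(F)(F)[C:9]1=[N:8][O:4][C:1]2(CCC2)[O:2]1`, and the other four members carry the same labels on their reacting atoms.

The nitrile oxide brings a chain of three atoms, C9, N8 and O4. As drawn, C9 and N8 share a triple bond, N8 and O4 share a single bond, N8 bears a positive formal charge and O4 a negative one. The ketone brings C1 and O2, joined by a double bond. Two bonds form: C9-O2 and O4-C1. Each end of the chain thus takes up one atom of the carbonyl group. O2-C1 drops to a single bond, C9-N8 is drawn as a double bond in the product, and the formal charges are gone from the drawing. The product holds a ring of five atoms, C9, N8, O4, C1 and O2. C1 also belongs to the ring of four atoms of the ketone, so that carbon is a spiro centre. For the chloro member the product is `ClC1=NOC2(CCC2)O1`. At the transition state of every member the reacting atoms form a ring of five atoms.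

What differs sits directly on a reacting atom: the varied group is bonded to C9, the atom that takes up O2. The ketone is identical throughout, and so are N8, O4 and the ring size. The atom that ties the group to C9 sorts the members as drawn. In the trifluoromethyl and methyl members that atom is a carbon, which bears three fluorines in one case and three hydrogens in the other. In the bromo and chloro members it is a halogen, and in the hydrogen member it is a hydrogen.

How high is the barrier for each group, and which other quantity changes along with it? For the energies that come next, the level is ωB97M-V/def2-TZVP//B3LYP-D3(BJ)/def2-SVP in the gas phase and the energies are given in electronic energy, unless something else is named; a barrier is counted from the separated molecules. In rising order of the barrier in electronic energy above the separated molecules at ωB97M-V/def2-TZVP//B3LYP-D3(BJ)/def2-SVP in the gas phase: the chloro member, 10.5 kcal/mol; the methyl member, 12.1 kcal/mol, and the bromo member, 12.4 kcal/mol, about the same; the trifluoromethyl member, 15.0 kcal/mol; the hydrogen member, 16.4 kcal/mol. The five values span a range of 5.9 kcal/mol between the lowest and the highest value of the barrier in electronic energy above the separated molecules at ωB97M-V/def2-TZVP//B3LYP-D3(BJ)/def2-SVP in the gas phase in the series. Beside it stands a range of 6.0 kcal/mol between the lowest and the highest value of the barrier in electronic energy above the separated molecules at B3LYP-D3(BJ)/def2-SVP in the gas phase in the series.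

One quantity to set beside these barriers is the reaction energy. Each reaction builds the same ring from the same ketone, and the products differ by the group on C9 alone. In rising order of the reaction energy in electronic energy between the separate, relaxed molecules of the two sides at ωB97M-V/def2-TZVP//B3LYP-D3(BJ)/def2-SVP in the gas phase: the chloro member, -46.7 kcal/mol; the bromo member, -43.3 kcal/mol; the trifluoromethyl member, -41.5 kcal/mol; the methyl member, -39.4 kcal/mol; the hydrogen member, -37.4 kcal/mol. Does the reaction energy go along with the barrier here?

Among the five members, in eight of the nine pairs that differ in both, the lower barrier in electronic energy above the separated molecules at ωB97M-V/def2-TZVP//B3LYP-D3(BJ)/def2-SVP in the gas phase goes with the lower reaction energy between the separate, relaxed molecules of the two sides, in the other one with the higher.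

Geometry and charge at the transition state come next. For these, bond orders are Wiberg bond orders in the IAO basis and charges are IAO charges, at B3LYP-D3(BJ)/def2-SVP. Where on the path does the transition state stand? The transition state is early in all five members. The bond that closes on the carbonyl carbon is O4-C1, and its length is the next quantity. In rising order of the length of O4-C1 at the transition state: the methyl member, 2.12 Å; the bromo member, 2.16 Å, and the chloro member, 2.19 Å, and the hydrogen member, 2.19 Å, about the same; the trifluoromethyl member, 2.27 Å. Does the O4-C1 distance at the transition state go along with the barrier here?

Among the five members, in four of the six pairs that differ in both, the lower barrier in electronic energy above the separated molecules at ωB97M-V/def2-TZVP//B3LYP-D3(BJ)/def2-SVP in the gas phase goes with the shorter O4-C1 distance at the transition state, in the other two with the longer: the two do not go one way together; in three further pairs the barrier differs though that distance does not.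

The optimised structures have C9-O2 measuring 1.89 Å at the transition state of the trifluoromethyl member, C9-O2 measuring 1.91 Å at the transition state of the hydrogen member and C9-O2 measuring 1.94 Å at the transition state of the methyl member. The two halogen members have C9-O2 measuring 1.95 Å at the transition state of the bromo member and C9-O2 measuring 1.96 Å at the transition state of the chloro member. How far has each of the two new bonds come? At the transition state of the hydrogen member, C9-O2 and O4-C1 are about equally far along, and at the transition state of the methyl member, O4-C1 and C9-O2 are about equally far along. Likewise, C9-O2 and O4-C1 are about equally far along at the transition state of the chloro member, and C9-O2 and O4-C1 are about equally far along at the transition state of the bromo member.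

The remaining quantity is the charge on C9, the atom that bears the varied group. The calculation places 0.09 e on C9 at the transition state of the trifluoromethyl member, 0.01 e on C9 at the transition state of the hydrogen member and 0.19 e on C9 at the transition state of the methyl member. The two halogen members carry 0.00 e on C9 at the transition state of the bromo member and 0.07 e on C9 at the transition state of the chloro member. Does the charge on C9 at the transition state go along with the barrier here?

Among the five members, in five of the seven pairs that differ in both, the lower barrier in electronic energy above the separated molecules at ωB97M-V/def2-TZVP//B3LYP-D3(BJ)/def2-SVP in the gas phase goes with the more positive charge on C9 at the transition state, in the other two with the less positive: the two do not go one way together; in two further pairs the barrier differs though that charge does not.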